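`N#CC/[CH:5]=[S+:1]/[O-:2].CC[C:7]#[C:9]C(=O)OC`

Let us start with the bonds C5-C9 and O2-C7, and with the drawing that holds their atoms: `N#CC/[CH:5]=[S+:1]/[O-:2].CC[C:7]#[C:9]C(=O)OC>>CC[C:7]1=[C:9](C(=O)OC)[C@H:5](CC#N)[S:1][O:2]1`. The step drawn here, read from left to right, is a 1,3-dipolar cycloaddition of a sulfine (a thiocarbonyl oxide) to an alkyne.

Both of those are bonds you have to make: C5-C9 forms, joining carbon to carbon, and O2-C7 forms, joining oxygen to carbon. And what has to be broken? In the drawing, no bond disappears between two atoms. What you see instead is a change of order: C5-S1 drops to a single bond, and C7-C9, a triple bond on the left, stands as a double bond on the right. S1-O2 is drawn as a single bond on both sides.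

Now take the two molecules in turn. What is the partner on the left? It is the sulfine, a short chain of three reacting atoms, C5, S1 and O2. C5 is double-bonded to S1, and S1 is bonded to O2. The drawing puts a formal positive charge on S1 and a formal negative charge on O2. What does C5 carry? It bears one hydrogen and a methylene carbon, and that methylene carbon bears the cyano group.

The second molecule is the alkyne. Each end of its triple bond is substituted, and neither end bears a hydrogen. C7 carries an ethyl group. C9 carries a methyl ester, with the ester carbonyl carbon bonded directly to C9.

Where do those groups end up? Walk around the product and you meet C5, S1, O2, C7 and C9, and from C9 you come back to C5, so the drawn ring has five members. C7 still bears its ethyl group and is now bonded to O2. C9 still bears its ester and is now bonded to C5. C5 keeps its hydrogen and its cyano-bearing methylene carbon, and it is drawn as a stereocentre. The formal charges on S1 and O2 are gone.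

Energies are electronic, at B3LYP-D3(BJ)/def2-SVP in the gas phase, counted from the complex of the two partners; how far a bond has come means the share made of its change in Wiberg bond order between the path's two ends. The barrier comes to 18.0 kcal/mol, the reaction energy to -64.2 kcal/mol. The saddle point in numbers: C5-C9 2.30 Å (bond order 0.29) and O2-C7 2.12 Å (bond order 0.30). There the two forming bonds have come 28% of their way on the mean; in its class, 405 steps computed alike, the median is 30% and eight of ten lie between 28% and 31%: this step lies at the lower edge of that span, within a point of its end. Halved at the median of their reaction energies, -57.5 kcal/mol, these steps show a median of 29% at the saddle points of the more downhill half and of 30% in the other half: within a point of each other: in this class the two halves do not part; this step is of the more downhill half. Its class beside two others computed alike, in the order of their median reaction energies; each gives that median and the median of how far the bonds have come at the saddle points: this step's own class, 405 steps: -57.5 kcal/mol, 30%; 53 steps of the kind a [2+2] cycloaddition of a ketene with an alkene to a cyclobutanone: -28.4 kcal/mol, 41%; 408 steps of the kind a cheletropic loss of sulfur dioxide from a 3-sulfolene to a diene: +1.1 kcal/mol, 54%. Within 2 points of the median of this step's class: there lie eight of ten or more of its steps, and so much a next step of the class has to allow for. The def2-SVP basis is too small for the bonds of oxidised sulfur. On the same geometries the more reliable ωB97M-V/def2-TZVP gives this step a barrier of 24.3 kcal/mol and a reaction energy of -55.5 kcal/mol. At ωB97M-V/def2-TZVP the median reaction energy for this step's class would be about -50 kcal/mol in place of -57.5 kcal/mol. At ωB97M-V/def2-TZVP the median reaction energy for the cheletropic loss of sulfur dioxide from a 3-sulfolene to a diene would be about +14 kcal/mol in place of +1.1 kcal/mol.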